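The two reactions are drawn as `[CH2:2]=[O+:8][O-:1].c1cc([CH:9]=[CH2:7])co1>>c1cc([C@@H:9]2[O:1][O:8][CH2:2][CH2:7]2)co1` for the 3-furyl member and `[CH2:2]=[O+:8][O-:1].C1CC1[CH:9]=[CH2:7]>>C1CC1[C@H:9]1[O:1][O:8][CH2:2][CH2:7]1` for the cyclopropyl member. One class holds both reactions shown: taken from left to right as drawn, either one is a 1,3-dipolar cycloaddition of a carbonyl oxide to an alkene.

Both reactions have the same three-atom partner on the left-hand side: a methylene carbon, C2, double-bonded to O8, with O8 bearing the positive formal charge and the terminal O1 the negative one. The second left-hand molecule is, in each case, an alkene with one substituent, its double bond joining the terminal methylene carbon C7 to C9. Each right-hand side is a single molecule built on a saturated five-membered ring with two adjacent oxygen atoms. That ring runs through O1, O8, C2, C7 and C9 and closes back on O1. Two bonds form, C2-C7 and O1-C9. C2-O8 drops to a single bond, and C7-C9 drops to a single bond. No pair of atoms bonded on the left-hand side stands unbonded on the right-hand side, and the formal charges on O8 and O1 are gone. The one group that is changed stands on C9: 3-furyl in the 3-furyl member, cyclopropyl in the cyclopropyl member. On the left-hand side it sits on an alkene carbon; on the right-hand side it sits on the same atom, now the ring carbon bonded to O1 and C7. In both members, then, the group stands directly on an atom whose bonds change.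

Neither the kind of energy nor the level changes: each number is an electronic reaction energy at B3LYP-D3(BJ)/def2-SVP; reactants and products keep their gas-phase structures, and the solvent model is applied to these in a single-point calculation; a difference of 1.0 kcal/mol or less is too close to call; above that, the lower reaction energy is the more negative or less positive one; for both members the reaction energy is taken between the separate, relaxed molecules of the two sides, right-hand side less left-hand side. The 3-furyl member's reaction energy in the gas phase amounts to -64.9 kcal/mol, the cyclopropyl member's to -69.2 kcal/mol; the two differ by 4.3 kcal/mol, with the cyclopropyl member the lower. The reaction energies in a conductor-like polarizable continuum model of acetonitrile are -60.5 kcal/mol (the 3-furyl member) and -64.1 kcal/mol (the cyclopropyl member): the cyclopropyl member is lower in reaction energy by 3.6 kcal/mol. Subtracting the 3-furyl member's reaction energy from the cyclopropyl member's gives the energy of a formal exchange: the cyclopropyl member's reaction forwards, the 3-furyl member's backwards. As the medium changes, the 3-furyl member's reaction energy shifts by +4.4 kcal/mol, the cyclopropyl member's by +5.1 kcal/mol; with its sign, the difference is -4.3 kcal/mol before and -3.6 kcal/mol after the change, 0.7 kcal/mol apart. From 175 reactions of this class 196 pairs were formed and counted: this change of medium shifts a reaction energy by 4.6 kcal/mol and the difference within a pair by 0.6 kcal/mol, median sizes; in eight pairs out of ten the difference changes by at most 1.1 kcal/mol; 136 pairs can be ranked in the gas phase, and in the conductor-like model of acetonitrile the ranking is unchanged in 127, reversed in none and lost, as too close, in 9; this pair is part of that count. On a further pair from this class, take the difference in the conductor-like model of acetonitrile to be its value in the gas phase: within 1.1 kcal/mol of that value eight times out of ten; the ranking is kept in 127 of 136 ranked pairs; single reaction energies are shifted at least twice as much, 4.6 kcal/mol against 0.6 kcal/mol in the median; what is measured is the change of medium, not the error of the continuum model. This pair's own difference changes by 0.7 kcal/mol between the two settings, within the rule's 1.1 kcal/mol; in the gas phase as in the conductor-like model of acetonitrile, the lower reaction energy belongs to the cyclopropyl member.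

How often such an estimate holds was counted on some computed cases of the class; for further cases it may hold less often.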